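We start with the same two molecules on the board, `O=C1CC[N+:7](=[CH2:2])[N-:3]1` and `C[C:1]#[C:9]c1ccoc1`, and two ways of joining them. In the five-membered ring of the left-hand molecule, N7 carries the exocyclic methylene carbon C2 and a formal positive charge, while its neighbour N3 carries a formal negative charge and is bonded to the carbonyl carbon. The two ends that react are C2 and N3. In the other molecule, the triple bond joins C1, which bears the methyl group, to C9, which bears the furan ring. Each end of the one molecule has to meet an end of the other, and there are two ways to pair them.

Path 1 pairs them like this: `O=C1CC[N+:7](=[CH2:2])[N-:3]1.C[C:1]#[C:9]c1ccoc1>>C[C:1]1=[C:9](c2ccoc2)[N:3]2C(=O)CC[N:7]2[CH2:2]1`. Here C2-C1 forms and N3-C9 forms, and the furan ring ends up on the carbon bonded to N3. Path 2 swaps the pairing: `O=C1CC[N+:7](=[CH2:2])[N-:3]1.C[C:1]#[C:9]c1ccoc1>>C[C:1]1=[C:9](c2ccoc2)[CH2:2][N:7]2CCC(=O)[N:3]21`. Here C2-C9 forms and N3-C1 forms, and the furan ring ends up on the carbon bonded to C2. Either way, the product has two five-membered rings sharing the nitrogen-nitrogen bond, with a carbon-carbon double bond in the new ring. On both paths C2-N7 drops to a single bond, and the triple bond of the alkyne ends as a double bond.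

So we write our questions on the board. How far has each new bond come at each transition state? How high is each barrier? And where do the two saddle points differ?

One note on conventions before we look at them: the charges are IAO charges and the bond orders are of Wiberg's kind, in the IAO basis, at B3LYP-D3(BJ)/def2-SVP. We take path 1 now. The optimised structure has 2.09 Å for C2-C1 and 2.51 Å for N3-C9 at the transition state of path 1. Which of the two new bonds has come further? At the transition state of path 1, C2-C1 is further along than N3-C9. Now we go to path 2, where the partners meet the other way round. Its saddle point has 2.17 Å for C2-C9 and 2.32 Å for N3-C1 at the transition state of path 2. And where does each transition state stand along its own path? The transition state is early in both paths.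

Now we come to the heights. What follows is electronic energy at ωB97M-V/def2-TZVP on geometries from B3LYP-D3(BJ)/def2-SVP in the gas phase, with each barrier counted from the separated molecules, wherever nothing else is named. Setting the two paths side by side, we find that the barrier in electronic energy above the separated molecules at ωB97M-V/def2-TZVP//B3LYP-D3(BJ)/def2-SVP in the gas phase on path 2, 10.8 kcal/mol, and that on path 1, 11.8 kcal/mol, are about the same. Written as a gap, the barrier in electronic energy above the separated molecules at ωB97M-V/def2-TZVP//B3LYP-D3(BJ)/def2-SVP in the gas phase of path 1 and that of path 2 lie 0.9 kcal/mol apart, which counts as about the same. For the verdict, path 2 and path 1 lie too close to name a winner.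

Where do the two saddle points differ, then? The two paths are about the same in the charge on C2 and the charge on N3, all at the transition state. We turn to the two alkyne carbons. C9 bears the furan ring on both paths and C1 the methyl group, and we read the two lines across. Path 1 shows a charge of -0.08 e on C1 at the transition state of path 1 and a charge of -0.02 e on C9. Path 2 shows a charge of -0.12 e on C9 at the transition state of path 2 and a charge of 0.02 e on C1.

What about the far end of each path, the two fused products? The reaction energy in electronic energy between the separate, relaxed molecules of the two sides at ωB97M-V/def2-TZVP//B3LYP-D3(BJ)/def2-SVP in the gas phase on path 2, -58.7 kcal/mol, is lower than that on path 1, -55.9 kcal/mol. We close with the pair of barriers from the geometry calculation itself: the barrier in electronic energy above the separated molecules at B3LYP-D3(BJ)/def2-SVP in the gas phase on path 2, 6.6 kcal/mol, and that on path 1, 5.9 kcal/mol, are about the same.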